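Notes to self: how this small ring can fall apart. Start with the drawing. `O=[C:3]1[O:5][CH2:7][C@H:6]1OC(F)(F)F` is a four-membered ring of C3, O5, C7 and C6. C3 carries the carbonyl oxygen and is bonded to O5 and C6. O5 is the ring oxygen and links C3 to C7. C7 is a plain methylene. C6 carries one hydrogen and the trifluoromethoxy group, and it sits next to both C3 and C7.

The ring can split across in two ways, each taking out two opposite ring bonds. One way is the loss of a ketene, `O=[C:3]1[O:5][CH2:7][C@H:6]1OC(F)(F)F>>O=[C:3]=[CH:6]OC(F)(F)F.[O:5]=[CH2:7]`. Here C6-C7 breaks and O5-C3 breaks. C6-C3 rises to a double bond and C7-O5 rises to a double bond. That leaves formaldehyde, `C=O`, and the ketene `O=C=COC(F)(F)F`.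

The other way is the loss of carbon dioxide, `O=[C:3]1[O:5][CH2:7][C@H:6]1OC(F)(F)F>>O=[C:3]=[O:5].FC(F)(F)O[CH:6]=[CH2:7]`. Here C6-C3 breaks and C7-O5 breaks. C6-C7 rises to a double bond and O5-C3 rises to a double bond. Out come carbon dioxide, `O=C=O`, and the vinyl ether `[CH2:7]=[CH:6]OC(F)(F)F`. Worth remembering: the bonds that one path breaks are exactly the ones that the other path takes to double bonds. The trifluoromethoxy group stays on C6 in both product sets, and its own bonds are on neither list of changing bonds.

The forecaster reasoned that carbon dioxide would be an exceptionally stable fragment, and that the decarboxylation would be strongly downhill. It reasoned that the transition state of that path could begin to enjoy this stabilization. The forecaster thought that the vinyl ether would be comfortable too. The forecaster thought that formaldehyde and a ketene would be far less stable fragments. It judged that ketene formation from a four-membered ring like this would be the harder of the two fragmentations. The forecaster expected that the loss of carbon dioxide would have the lower barrier, and it guessed a figure for the gap.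

For the energies, barriers are counted from the reactant at its lowest located minimum; unless something else is named they are given in electronic energy, in the gas phase, at ωB97M-V/def2-TZVP//B3LYP-D3(BJ)/def2-SVP. Now the order of the two paths. The blind forecast that the loss of carbon dioxide path would have the lower barrier holds: the barrier in electronic energy above the reactant at its lowest located minimum at ωB97M-V/def2-TZVP//B3LYP-D3(BJ)/def2-SVP in the gas phase on the loss of carbon dioxide path, 47.6 kcal/mol, is lower than that on the loss of a ketene path, 58.8 kcal/mol. The blind forecast of 15.0 kcal/mol for the gap by which the loss of carbon dioxide path would lie below the other, both barriers taken in electronic energy above the reactant at its lowest located minimum at ωB97M-V/def2-TZVP//B3LYP-D3(BJ)/def2-SVP in the gas phase, came out 3.8 kcal/mol too large.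

How do the two product sides sit against the reactant? The reaction energy in electronic energy between the separate, relaxed molecules of the two sides at ωB97M-V/def2-TZVP//B3LYP-D3(BJ)/def2-SVP in the gas phase on the loss of a ketene path, 44.1 kcal/mol, is higher than that on the loss of carbon dioxide path, -16.4 kcal/mol.

Next, the two transition states, bond by bond. The charges are IAO charges and the bond orders are of Wiberg's kind, in the IAO basis, at B3LYP-D3(BJ)/def2-SVP. Take the loss of a ketene: C6-C7 has covered 72% of the way to its product bond order at the transition state of the loss of a ketene path, and O5-C3 has covered 62% of the way to its product bond order. In the calculation, the transition state of the loss of a ketene path is late.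

The loss of carbon dioxide has its own pair of breaking bonds: C6-C3 has covered 47% of the way to its product bond order at the transition state of the loss of carbon dioxide path, and C7-O5 has covered 68% of the way to its product bond order. Which of the two has moved on? C7-O5 is further along than C6-C3 at the transition state of the loss of carbon dioxide path. For the saddle point as a whole, the transition state of the loss of carbon dioxide path is central.

Now the two paths side by side. The loss of carbon dioxide path is favoured over the loss of a ketene path, of the paths computed. Put as one gap, the barrier in electronic energy above the reactant at its lowest located minimum at ωB97M-V/def2-TZVP//B3LYP-D3(BJ)/def2-SVP in the gas phase of the loss of carbon dioxide path lies 11.2 kcal/mol below that of the loss of a ketene path. The energies from the geometry step tell it this way: the barrier in electronic energy above the reactant at its lowest located minimum at B3LYP-D3(BJ)/def2-SVP in the gas phase on the loss of carbon dioxide path, 43.1 kcal/mol, is lower than that on the loss of a ketene path, 54.3 kcal/mol.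

Where do the two transition states differ in charge? Go round the ring atom by atom, starting at the carbonyl carbon. The charge on C3 at the transition state of the loss of carbon dioxide path, 0.59 e, is more positive than that at the transition state of the loss of a ketene path, 0.44 e. At the ring oxygen, the charge on O5 at the transition state of the loss of a ketene path, -0.35 e, is more positive than that at the transition state of the loss of carbon dioxide path, -0.47 e. At the methylene carbon, the charge on C7 at the transition state of the loss of a ketene path, 0.10 e, is more positive than that at the transition state of the loss of carbon dioxide path, -0.08 e. At the carbon with the trifluoromethoxy group, the charge on C6 at the transition state of the loss of carbon dioxide path, -0.07 e, is more positive than that at the transition state of the loss of a ketene path, -0.16 e.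

Does the charge on C6 at the transition state go along with the barrier?

In this pair the lower barrier in electronic energy above the reactant at its lowest located minimum at ωB97M-V/def2-TZVP//B3LYP-D3(BJ)/def2-SVP in the gas phase goes with the less negative charge on C6 at the transition state.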